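Note to self: start with what hangs on the reacting atoms. The alkyne `C[C:8]#[C:9]c1ccccc1Cl` has a methyl group on C8 and an ortho-chlorophenyl group on C9, with the chlorine on the ring carbon next to the one bonded to C9. Its partner, nitrous oxide `[N-:3]=[N+:7]=[O:6]`, is a chain of three atoms with N7 in the middle, N3 at one end and O6 at the other. The product side is a single molecule, `C[c:8]1[n:3][n:7][o:6][c:9]1-c1ccccc1Cl`. As drawn, from left to right, this step is a 1,3-dipolar cycloaddition of nitrous oxide to an alkyne.

Two bonds are new on the product side: O6-C9 and N3-C8. On the drawing, no link between two atoms is gone. C9-C8, a triple bond in the alkyne, is a ring bond in the product. In nitrous oxide, N7 carries the formal positive charge and N3 the formal negative charge; the product is drawn with neither. The product's ring has five members, in the order C8, N3, N7, O6, C9. In that ring the methyl group on C8 is next to N3, and the ortho-chlorophenyl group on C9 is next to O6.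

The energies are electronic, in the gas phase; the two levels differ in how the energy is computed, not in the structures: the geometries are those of B3LYP-D3(BJ)/def2-SVP; a reaction energy is the difference between the separate, relaxed molecules of the two sides. From B3LYP/def2-SVP to B3LYP-D3(BJ)/def2-SVP this step's reaction energy goes from -36.0 kcal/mol to -42.0 kcal/mol; the shift is -6.0 kcal/mol. Within the class, over 119 counted steps, the shift has its median at -4.3 kcal/mol; -6.0 kcal/mol to -3.9 kcal/mol holds eight of ten; among those counted, this step lies at the lower end of that span. On a further step of the class, its reaction energy at B3LYP/def2-SVP less 4.3 kcal/mol stands for the one at B3LYP-D3(BJ)/def2-SVP, with a margin of 1.7 kcal/mol (how far that span reaches from its median); the margin tells how well the one level can stand in for the other in this class, not how accurate either is. This step by the rule: -36.0 kcal/mol less 4.3 kcal/mol comes to -40.3 kcal/mol; the calculation at B3LYP-D3(BJ)/def2-SVP has -42.0 kcal/mol; the difference, 1.7 kcal/mol, is inside the margin; the rule aside, 6.0 kcal/mol separates the value at B3LYP/def2-SVP from the value at B3LYP-D3(BJ)/def2-SVP.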